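How high is the pass that a carbon and an oxygen of one small molecule must cross to close onto the two ends of a ring double bond?

The reaction as drawn is `FC(F)(F)[C:8]#[N+:9][O-:3].c1coc([C:6]2=[CH:4]CCC2)n1>>FC(F)(F)[C:8]1=[N:9][O:3][C@:6]2(c3ncco3)CCC[C@H:4]12`. The step drawn here, read from left to right, is a 1,3-dipolar cycloaddition of a nitrile oxide to an alkene. Partner A is `[O-:3][N+:9]#[C:8]C(F)(F)F`, which bears O3, C8 and N9, and partner B is `[CH:4]1=[C:6](c2ncco2)CCC1`, which bears C4 and C6.

What do the reacting atoms carry? In partner A, C8 bears the trifluoromethyl group and is triple-bonded to N9, which has the positive formal charge, while O3 on N9 has the negative one. In partner B, C4 and C6 are the two carbons of the double bond in a five-membered carbocycle. C4 carries a hydrogen, and C6 carries the oxazole ring, attached through the carbon between that ring's nitrogen and oxygen.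

Which bonds change? Two bonds form: C8-C4 and O3-C6. C4-C6 drops to a single bond, and C8-N9 is drawn double in the product. O3-N9 is drawn single on both sides. The product holds a new five-membered ring, fused to the carbocycle.

Do the two new bonds grow in step, and how far have they come at the saddle point? The optimised saddle point has a single imaginary frequency of 371i cm-1 and 2.19 Å for C8-C4 and 2.67 Å for O3-C6 at the transition state, and its reacting atoms form a ring of five atoms. The path runs in one stage. The bond orders are of Wiberg's kind, in the IAO basis and the charges are IAO charges, at B3LYP-D3(BJ)/def2-SVP. The structure there has C8-C4 with a bond order of 0.28 at the transition state and O3-C6 with a bond order of 0.12. C8-C4 has made 29% of its change in bond order, and O3-C6 has made 14% of its change in bond order. Along the path O3-C6 lags behind C8-C4. On average the two forming bonds stand at 21% of their change in bond order at the transition state, and this is an early transition state.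

Which partner gives electrons? Among the frontier orbitals, the gap from the HOMO of partner A to the LUMO of partner B at B3LYP-D3(BJ)/def2-SVP, 7.3 eV, is larger than the gap from the HOMO of partner B to the LUMO of partner A at B3LYP-D3(BJ)/def2-SVP, 5.1 eV. At the saddle point, partner B has given up 0.09 e of charge at the transition state, and partner A has taken up 0.09 e of charge at the transition state.

How high, then, is the pass? What follows is electronic energy at ωB97M-V/def2-TZVP on geometries from B3LYP-D3(BJ)/def2-SVP in the gas phase, with each barrier counted from the complex of the two partners, wherever nothing else is named. The calculation puts the climb at a 14.1 kcal/mol barrier above the complex of the two partners, in electronic energy at ωB97M-V/def2-TZVP//B3LYP-D3(BJ)/def2-SVP in the gas phase.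

What does it cost to bend each partner into shape? Here, the electronic distortion energy of partner A at B3LYP-D3(BJ)/def2-SVP in the gas phase, 14.2 kcal/mol, is larger than that of partner B, 4.3 kcal/mol.

And where does the step end? The path closes with a reaction energy that comes to -51.6 kcal/mol between the minima at the two ends of the path, in electronic energy at ωB97M-V/def2-TZVP//B3LYP-D3(BJ)/def2-SVP in the gas phase.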